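`N#C[C:3]1=[C:9](OC(F)(F)F)[C@@H:5]2O[C@H:2]1[CH:1]=[CH:6]2`

Start with what sits where. The cyano group is on C3 and the trifluoromethoxy group is on C9, the two ends of the substituted double bond. Next to them are the bridgeheads: C2 is joined to C3, C5 is joined to C9, and the bridging oxygen links C2 and C5. The other bridge is a bare double bond between C1 and C6, with only hydrogens on it.

Drawn out, the step is `N#C[C:3]1=[C:9](OC(F)(F)F)[C@@H:5]2O[C@H:2]1[CH:1]=[CH:6]2>>N#C[c:3]1[c:9](OC(F)(F)F)[cH:5]o[cH:2]1.[CH:6]#[CH:1]`.

The step drawn here, read from left to right, is a retro-Diels-Alder loss of an alkyne from a 7-oxanorbornadiene to a furan.

Two bonds break, C5-C6 and C2-C1. The furan ring keeps C2, C3, C9, C5 and the oxygen, and C1 and C6 leave as the alkyne.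

The forecaster expected a barrier that would have to pay for two single bonds stretching at once, with the new multiple bonds only partly formed. It reasoned, mistakenly, that the cyano group could take up the partial charge or radical building on C2 as C2-C1 stretched; such a charge or radical can spread to C9, but not into a group on C3, the middle carbon of the allyl unit. On that premise it expected C2-C1 to run ahead of C5-C6, with the trifluoromethoxy group next to C5 a weaker help. The forecaster pictured both bonds going through a single transition state, in one continuous stage with no intermediate. The forecaster reasoned that a strong driving force should keep the transition state from lying late, and that two bonds largely broken beforehand should keep it from lying very early. It concluded that the transition state would be central.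

The setting, unless another is named: electronic energy, B3LYP-D3(BJ)/def2-SVP, the gas phase, with a barrier measured from the minimum at the reactant end of the path. Bond orders are Wiberg bond orders in the IAO basis and charges are IAO charges.

Take the two breaking bonds, C5-C6 and C2-C1: the point at 4% of the stretch of the path in which the bonds change has an electronic energy at B3LYP-D3(BJ)/def2-SVP in the gas phase of 6.6 kcal/mol above the minimum at the reactant end of the path, with 1.70 Å for C5-C6 (bond order 0.89), 1.64 Å for C2-C1 (0.92).

Do these two bonds change together or one after the other? C5-C6 is half changed at 44% of the stretch of the path in which the bonds change, and C2-C1 is half changed at 48% of that stretch. The blind forecast that C2-C1 would change before C5-C6 along the path stays open: the calculation does not settle it. As for the course of the path, the forecast that the path would run in one stage holds: along the path the bonds change in one stage.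

Where does the transition state lie? The transition state lies at 54% of the stretch of the path in which the bonds change. The blind forecast that the transition state would be central does not hold: judged by how far the bond changes have come at the transition state, 61% on average (under 40% early, over 60% late), the transition state is late; the per cent of the stretch says where it lies on the way, which is another measure.

How high is the climb to that point? The calculation puts it at a barrier that comes to 43.8 kcal/mol above the minimum at the reactant end of the path, in electronic energy at ωB97M-V/def2-TZVP//B3LYP-D3(BJ)/def2-SVP in the gas phase. The path's own profile has a barrier that comes to 39.4 kcal/mol above the minimum at the reactant end of the path, in electronic energy at B3LYP-D3(BJ)/def2-SVP in the gas phase. The blind forecast of 29.0 kcal/mol for the barrier in electronic energy above the minimum at the reactant end of the path at B3LYP-D3(BJ)/def2-SVP in the gas phase turned out 10.4 kcal/mol too low.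

At the top of the climb, the atoms to watch are again C5, C6, C2 and C1: the point at 54% of the stretch of the path in which the bonds change has an electronic energy at B3LYP-D3(BJ)/def2-SVP in the gas phase of 39.4 kcal/mol above the minimum at the reactant end of the path, with 2.21 Å for C5-C6 (bond order 0.35), 2.13 Å for C2-C1 (0.40).

The path goes on beyond the point at 54% of that stretch: the energy there is still 24.2 kcal/mol above the minimum at the product end of the path. The step as a whole carries a reaction energy of 15.2 kcal/mol between the minima at the two ends of the path, in electronic energy at B3LYP-D3(BJ)/def2-SVP in the gas phase. The forecaster's guess of a strong driving force does not hold at this level: in electronic energy the step is uphill.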